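Which bonds have to be made and which broken, and between which labelled atoms, on the way across `c1ccc([C:3]#[N+:8][N-:5][C:1](c2cccnc2)=[O:6])cc1>>c1ccc(-[c:3]2[o:6][c:1](-c3cccnc3)[n:5][n:8]2)cc1`?

As drawn, from left to right, this step is a ring closure of an N-acyl nitrile imine to a 1,3,4-oxadiazole. One bond is new on the right-hand side: C3-O6, and it closes the ring. No bond between the labelled atoms is lost outright, though the drawing shows changes in bond multiplicity along the chain.

Take the left-hand side in order. The reactant has its labelled atoms in an open chain. A phenyl ring sits on C3, and C3 is triply bonded to N8, which carries a formal positive charge. N8 is joined to N5, which carries a formal negative charge. N5 is bound to C1, the carbon of a carbonyl group with O6 as its oxygen. C1 also bears a pyridine ring, attached through the ring carbon two bonds away from the ring nitrogen. C3 and O6 are the two ends of the chain, with no bond between them on this side.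

Now the right-hand side. The product is an oxadiazole and carries no formal charge on any atom. It holds a five-membered ring of two carbons, two nitrogens and one oxygen. O6 stands between C3 and C1 in this ring, and N5 and N8 complete it. C1-O6 drops to a single bond, and the carbonyl group is gone. N5-C1 rises to a double bond in a drawing of the ring with alternating bonds. C3-N8, triple on the left, is a ring bond on the right.

Electronic energies in the gas phase are used throughout; one set of geometries, optimised at B3LYP-D3(BJ)/def2-SVP, serves both levels; by reaction energy is meant the difference between the reactant and the product, each at its lowest located minimum. From B3LYP-D3(BJ)/def2-SVP to ωB97M-V/def2-TZVP this step's reaction energy goes from -31.6 kcal/mol to -39.9 kcal/mol, a shift of -8.3 kcal/mol. Over 134 counted steps of this class, the median shift is -8.9 kcal/mol and eight of ten fall between -9.7 kcal/mol and -8.1 kcal/mol; among those counted, this step lies inside that span. With a further step of this class in hand, the class's rule gives its reaction energy at ωB97M-V/def2-TZVP as the one at B3LYP-D3(BJ)/def2-SVP less 8.9 kcal/mol; the margin is 0.8 kcal/mol, that span's farthest reach from its median; that margin is on the change of level alone. This step by the rule: -31.6 kcal/mol less 8.9 kcal/mol comes to -40.5 kcal/mol; the calculation at ωB97M-V/def2-TZVP has -39.9 kcal/mol, a gap of 0.6 kcal/mol, inside the margin.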